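Student: When someone quotes "the barrier" of this cycloaddition, which number do they mean?

Tutor: Start with the drawn structures. In `Br[c:2]1o[cH:9][cH:6][cH:4]1` a bromine sits on C2, next to the ring oxygen, while C9, C6 and C4 each carry a hydrogen. In `O=C[C:8](Br)=[CH2:5]` C8 bears both a bromine and the aldehyde group, and C5 is a plain methylene end. The product is `O=C[C@@:8]1(Br)[C@@:2]2(Br)O[C@H:9]([CH:6]=[CH:4]2)[CH2:5]1`. C2-C8 forms and C9-C5 forms, C4-C6 rises to a double bond, and C8-C5 drops to a single bond. The reacting atoms make a ring of six atoms at the transition state, which is exo, with the aldehyde carbonyl s-cis to the reacting C8-C5 double bond.

The forecaster reasoned that the aldehyde group and the bromine on the alkene should make the addition easier. It thought that joining the two bromine-bearing carbons would be the less natural pairing and should push the barrier up. For the reaction energy, the forecaster argued that giving up the special stability of the five-membered ring and building the oxygen bridge would eat into what the new bonds pay back.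

Now we need a convention: energies are given in electronic energy at ωB97M-V/def2-TZVP//B3LYP-D3(BJ)/def2-SVP in the gas phase, unless something else is named, and a barrier is counted from the separated molecules. For the saddle point the calculation finds a barrier of 18.0 kcal/mol in electronic energy above the separated molecules at ωB97M-V/def2-TZVP//B3LYP-D3(BJ)/def2-SVP in the gas phase. The blind forecast of 21.0 kcal/mol for the barrier in electronic energy above the separated molecules at ωB97M-V/def2-TZVP//B3LYP-D3(BJ)/def2-SVP in the gas phase was 3.0 kcal/mol too high. On the product side, the blind forecast of -13.0 kcal/mol for the reaction energy in electronic energy between the separate, relaxed molecules of the two sides at ωB97M-V/def2-TZVP//B3LYP-D3(BJ)/def2-SVP in the gas phase was 3.0 kcal/mol too high.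

From here only the kind of energy changes. With the vibrations counted at their ground level, going from electronic energy to electronic energy with zero-point energy at B3LYP-D3(BJ)/def2-SVP in the gas phase raises the barrier, counted from the separated molecules, by 1.2 kcal/mol. The enthalpy of activation is the heat content of the transition state minus that of the reactants, thermal terms included. For this step, going from electronic energy to enthalpy at B3LYP-D3(BJ)/def2-SVP in the gas phase moves the barrier, counted from the separated molecules, by 0.8 kcal/mol, which counts as about the same. The next kind is the free energy, where the same saddle point has a barrier of 32.5 kcal/mol in free energy (harmonic, 1 atm) above the separated molecules at ωB97M-V/def2-TZVP//B3LYP-D3(BJ)/def2-SVP in the gas phase. Treating the low modes differently leads to a barrier of 33.2 kcal/mol in free energy (low modes after Grimme, 1 atm) above the separated molecules at ωB97M-V/def2-TZVP//B3LYP-D3(BJ)/def2-SVP in the gas phase. With the other standard state, the computed value is a barrier of 31.3 kcal/mol in free energy (low modes after Grimme, 1 M) above the separated molecules at ωB97M-V/def2-TZVP//B3LYP-D3(BJ)/def2-SVP in the gas phase.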